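What sits on the atoms at stake in `O=[S@:6]1[CH2:5][CH:3]=[CH:2][C@H:7](c2ccc(Cl)cc2)[O:4]1>>O=[S:6]=[O:4].Clc1ccc(/[CH:7]=[CH:2]/[CH:3]=[CH2:5])cc1`? C7 carries the chlorophenyl group and is bonded to O4. C5 is a methylene end bonded to S6, and S6 also bears a second oxygen outside the ring. C2 and C3 share the ring double bond, and the ring as drawn has six members.

As drawn, from left to right, this step is a retro-hetero-Diels-Alder loss of sulfur dioxide from a sultine to a diene.

Which bonds change? C5-S6 breaks. C7-O4 breaks. C5-C3 rises to a double bond. C2-C7 rises to a double bond. O4-S6 rises to a double bond. C3-C2 drops to a single bond.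

What should this cost? The forecaster expected the benzylic C7-O4 to lengthen readily. It reasoned that positive charge building on C7 would spread into the chlorophenyl ring. The forecaster thought the sulfur-oxygen bond in the ring weak and polarized. It concluded that these features should make the step easy.

And what should the step give back? The forecaster reasoned that conjugation of the diene with the aryl ring would lower the product. It thought sulfur dioxide a very stable fragment. The forecaster expected the extrusion to run downhill on pure electronic energy.

How high is the barrier, then? Energies are given in electronic energy at ωB97M-V/def2-TZVP//B3LYP-D3(BJ)/def2-SVP in the gas phase, unless something else is named, and a barrier is counted from the reactant at its lowest located minimum. The sultine faces a 21.1 kcal/mol barrier in electronic energy above the reactant at its lowest located minimum at ωB97M-V/def2-TZVP//B3LYP-D3(BJ)/def2-SVP in the gas phase. The blind forecast of 23.0 kcal/mol for the barrier in electronic energy above the reactant at its lowest located minimum at ωB97M-V/def2-TZVP//B3LYP-D3(BJ)/def2-SVP in the gas phase was 1.9 kcal/mol too high, which counts as a hit.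

Does that figure stay put when the kind of energy changes? Zero-point energy comes first, with a 19.7 kcal/mol barrier in electronic energy with zero-point energy above the reactant at its lowest located minimum at ωB97M-V/def2-TZVP//B3LYP-D3(BJ)/def2-SVP in the gas phase. Enthalpy brings a 19.8 kcal/mol barrier in enthalpy above the reactant at its lowest located minimum at ωB97M-V/def2-TZVP//B3LYP-D3(BJ)/def2-SVP in the gas phase. The harmonic treatment gives a 19.7 kcal/mol barrier in free energy (harmonic, 1 atm) above the reactant at its lowest located minimum at ωB97M-V/def2-TZVP//B3LYP-D3(BJ)/def2-SVP in the gas phase.

The standard state of a free energy for dissolved molecules is the fixed reference concentration at which each species is counted, in place of a fixed gas pressure.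

On that footing the harmonic treatment gives a 19.7 kcal/mol barrier in free energy (harmonic, 1 M) above the reactant at its lowest located minimum at ωB97M-V/def2-TZVP//B3LYP-D3(BJ)/def2-SVP in the gas phase. The Grimme treatment of low modes brings a 19.6 kcal/mol barrier in free energy (low modes after Grimme, 1 atm) above the reactant at its lowest located minimum at ωB97M-V/def2-TZVP//B3LYP-D3(BJ)/def2-SVP in the gas phase. With the molar standard state it brings a 19.6 kcal/mol barrier in free energy (low modes after Grimme, 1 M) above the reactant at its lowest located minimum at ωB97M-V/def2-TZVP//B3LYP-D3(BJ)/def2-SVP in the gas phase.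

What happens on the same geometries with other functionals and basis sets? With the saddle point and the minima on both sides kept as optimised at B3LYP-D3(BJ)/def2-SVP, the barrier in electronic energy above the reactant at its lowest located minimum in the gas phase comes to 15.3 kcal/mol at B3LYP-D3(BJ)/def2-SVP, 10.6 kcal/mol at B3LYP-D3(BJ)/def2-TZVP, 16.0 kcal/mol at PBE0-D3(BJ)/def2-TZVP, 19.3 kcal/mol at ωB97X-D/def2-TZVP and 21.1 kcal/mol at ωB97M-V/def2-TZVP. Staying with one functional, going from B3LYP-D3(BJ)/def2-SVP to B3LYP-D3(BJ)/def2-TZVP//B3LYP-D3(BJ)/def2-SVP, in electronic energy in the gas phase, lowers the barrier, counted from the reactant at its lowest located minimum, by 4.7 kcal/mol. Switching functional, going from B3LYP-D3(BJ)/def2-SVP to PBE0-D3(BJ)/def2-TZVP//B3LYP-D3(BJ)/def2-SVP, in electronic energy in the gas phase, moves the barrier, counted from the reactant at its lowest located minimum, by 0.7 kcal/mol, which counts as about the same. For the third functional, going from B3LYP-D3(BJ)/def2-SVP to ωB97X-D/def2-TZVP//B3LYP-D3(BJ)/def2-SVP, in electronic energy in the gas phase, raises the barrier, counted from the reactant at its lowest located minimum, by 4.0 kcal/mol.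

Where does the step lead? The path shows a reaction energy of 4.8 kcal/mol in electronic energy between the minima at the two ends of the path at ωB97M-V/def2-TZVP//B3LYP-D3(BJ)/def2-SVP in the gas phase. The geometry's own method shows a reaction energy of 3.7 kcal/mol in electronic energy between the minima at the two ends of the path at B3LYP-D3(BJ)/def2-SVP in the gas phase. The calculation adds a reaction energy of 6.3 kcal/mol in electronic energy between the separate, relaxed molecules of the two sides at ωB97M-V/def2-TZVP//B3LYP-D3(BJ)/def2-SVP in the gas phase. The blind forecast of -8.0 kcal/mol for the reaction energy in electronic energy between the separate, relaxed molecules of the two sides at ωB97M-V/def2-TZVP//B3LYP-D3(BJ)/def2-SVP in the gas phase was 14.3 kcal/mol too low.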